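`[Pd+:7]([c:3]1c(C(=O)[NH:8]c2sc(C(F)(F)F)nn2)n(C)nc1C(C)C)(<-[OH:6][B-:1]([c:5]1cccs1)(O)[OH:4])<-[P:2](c1ccccc1)(c1ccccc1)c1ccccc1`

A: Both sides of the arrow keep the pyrazole ring on Pd7 through C3, with its methyl and isopropyl groups, its amide arm, the thiadiazole ring and H8 on the amide nitrogen, and P2 stays on Pd7 as well. Here is the step: `[Pd+:7]([c:3]1c(C(=O)[NH:8]c2sc(C(F)(F)F)nn2)n(C)nc1C(C)C)(<-[OH:6][B-:1]([c:5]1cccs1)(O)[OH:4])<-[P:2](c1ccccc1)(c1ccccc1)c1ccccc1>>[Pd:7](<-[P:2](c1ccccc1)(c1ccccc1)c1ccccc1)([c:5]1cccs1)(<-[OH:6][B:1]([OH:4])O)[c:3]1c(nn(c1C([NH:8]c1nnc(C(F)(F)F)s1)=O)C)C(C)C`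

A neural network potential named OrbMol v2 gave coordinates and energies.

B: What changes, then?

A: At the start B1 carries a thiophene ring through C5, along with O4, O6 and another hydroxyl, and O6 gives its electrons to Pd7. At the end the thiophene ring sits on Pd7, and B1 holds only its oxygens. What happens here is an aryl transfer from boron to palladium (a transmetalation).

B: Which bonds are involved?

A: Pd7-C5 forms and C5-B1 breaks.

B: What sits on Pd7 through P2?

A: The phosphine is triphenylphosphine, bound through P2.

B: Is C5 far from Pd7 before the transfer?

A: C5 already touches Pd7 at the start, though the drawing shows no bond between the two. Pd7-C5 is 2.11 Å at the saddle, against 2.32 Å in the first minimum and 2.03 Å in the second minimum.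

B: And how does C5 part from boron?

A: In the first minimum C5-B1 is 1.67 Å, at the transition state 1.99 Å. The angle Pd7-C5-B1 is 80° in the first minimum and 77° at the transition state.

B: Does the shape at B1 change?

A: In the first minimum the sum of the three oxygen-boron-oxygen angles at B1 is 332°, at the transition state 344°, in the second minimum 360°.

B: What stands opposite what around Pd7?

A: Around Pd7, C5 faces P2 and O6 faces C3 at the saddle point. At the transition state Pd7-P2 is 2.31 Å; it is 2.25 Å in the first minimum and 2.39 Å in the second minimum. Pd7-C3 stays at 1.97 Å throughout.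

B: Does H8 keep its contact with O4?

A: The distance H8···O4 is 1.9 Å in the first minimum, 2.1 Å at the transition state and 3.4 Å in the second minimum. This is a single step of the cycle, from a complex taken as already formed.

B: What stands behind the energies?

A: The potential was fitted to ωB97M-V in def2-TZVPD.

B: And what does the crossing cost?

A: Energies are gas-phase electronic energy, measured from the starting minimum, except where stated. The path presents a 5.2 kcal/mol barrier in electronic energy. A single initial conformer lies behind the barrier. The same crossing takes 4.5 kcal/mol as the free energy of activation at 298 K (low modes after Grimme).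

B: Where does it end?

A: The end lies 11.6 kcal/mol below the start in electronic energy. In free energy at 298 K the end lies at -11.6 kcal/mol against the start. That leaves a barrier of 16.8 kcal/mol in electronic energy for the way back.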